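Bonds to make and break, read off `C=CO[CH:7]=[O:5].[H][H]>>C=CO[CH2:7][OH:5]`: C7-Ha and O5-Hb are new, Hb-Ha is lost, and C7-O5 drops to a single bond. What changes in this step is this: a carbon-hydrogen bond forms, a hydrogen-oxygen bond forms, a hydrogen-hydrogen bond breaks and a carbon-oxygen double bond becomes a single bond; the class of this step holds steps that start from two molecules, taken from a public data set and computed anew, that share one pattern of such changes with it. For the class it counts which bonds change and which of them share an atom, nothing else in the molecules; no member has more than 9 non-hydrogen atoms. Note to self, the two molecules first. `C=CO[CH:7]=[O:5]` is vinyl formate, the vinyl ester of formic acid. C7 is its formyl carbon: drawn with one hydrogen of its own, double-bonded to O5 and single-bonded to the ester oxygen. That ester oxygen also carries the vinyl group, a two-carbon unit with a methylene end. O5 is the carbonyl oxygen, bonded to C7 and to nothing else. The partner `[H][H]` is molecular hydrogen: Ha and Hb joined to each other, with no other atom on either. The two hydrogens go to neighbouring atoms, Ha to the carbon C7 and Hb to the oxygen O5. At the saddle point the reacting atoms form a ring of four atoms: C7, O5, Hb and Ha. In `C=CO[CH2:7][OH:5]`, C7 is a saturated carbon bearing two hydrogens, Ha among them, and O5 is a hydroxyl oxygen bearing Hb. The geometries come from B3LYP-D3(BJ)/def2-SVP; the barriers, electronic energies in the gas phase, count from the separated molecules. This step's barrier reads 74.0 kcal/mol at B3LYP-D3(BJ)/def2-SVP and 75.0 kcal/mol at ωB97M-V/def2-TZVP, a move by +1.0 kcal/mol. Its class, 44 steps computed alike, has a median of +2.1 kcal/mol for that change, with eight of ten from +0.9 kcal/mol to +3.1 kcal/mol: this step lies inside that span. Take the barrier at B3LYP-D3(BJ)/def2-SVP of a next step computed alike and add the median of its class; the barrier at ωB97M-V/def2-TZVP should lie within 1.2 kcal/mol of that: eight of ten or more of the counted steps lay inside. Two distances for this step: 1.0 kcal/mol between its barriers at B3LYP-D3(BJ)/def2-SVP and at ωB97M-V/def2-TZVP as they stand, 1.1 kcal/mol once the median is added (76.1 kcal/mol): the latter is within the allowance; for this one step adding the median widens the miss. This step is itself among the 44 steps counted.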